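Student: What happens when these two molecules meet, and which bonds move?

Tutor: Let us begin with the drawing itself: `O=C1CCC[C:8](Cl)=[CH:6]1.FC(F)(F)[C:5](=[O:4])[O:7][OH:3]>>O=C1CCC[C@@:8]2(Cl)[C@@H:6]1[O:3]2.FC(F)(F)[C:5]([OH:4])=[O:7]`. In the ring molecule, a double bond joins C6 and C8. C8 carries the chlorine. C6 carries a hydrogen and stands next to the ketone carbon of the ring. In the other molecule, C5 bears a trifluoromethyl group, the carbonyl oxygen O4 and the peroxy chain. That chain runs from O7 to O3, and O3 carries H3. As drawn, from left to right, this step is an epoxidation of an alkene by a peracid (the Prilezhaev reaction). Compare the two sides of the arrow and you can list the changes: C6-O3, C8-O3 and H3-O4 form, while O3-O7 and O3-H3 break.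

What can be foreseen from the structures alone? The forecaster reasoned that the ketone and the chlorine would make the double bond a poor partner. The forecaster expected the trifluoromethyl group to make the peroxy oxygen strongly electrophilic. The forecaster judged that the reluctant alkene would count for more than the activated peracid. It expected a barrier somewhat above that of a simple alkene. The forecaster argued that positive charge would be unwelcome at C6 and easier to bear at C8, beside the chlorine. It reasoned that C8-O3 would close only after O3-O7 had lengthened. The forecaster expected the reluctant alkene to give a central transition state. The forecaster reasoned that H3 would stay on O3 through the saddle point and pass to O4 only once the carboxylate fragment had separated. It pictured a path in two stages, with the proton shift coming behind the oxygen transfer.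

Now to the calculation. Energies are given in electronic energy at B3LYP-D3(BJ)/def2-SVP in the gas phase and a barrier is counted from the complex of the two partners, unless something else is named. Bond orders are Wiberg bond orders in the IAO basis.

Follow O3 along the path, with its distances to C6, C8 and O7 and its bond to H3: the point at 4% of the stretch of the path in which the bonds change has an electronic energy at B3LYP-D3(BJ)/def2-SVP in the gas phase of 15.2 kcal/mol above the complex of the two partners, with 2.39 Å for C6-O3 (bond order 0.06), 2.48 Å for C8-O3 (0.05), 1.76 Å for H3-O4 (0.09), 0.99 Å for O3-H3 (0.75), 1.50 Å for O3-O7 (0.89).

Where does the transition state lie? The transition state comes at 39% of the stretch of the path in which the bonds change. The blind forecast that the transition state would be central does not hold: at the transition state the several forming and breaking bonds stand, on average, at 28% of their change in bond order; under 40% counts as early and over 60% as late, so it is early; the per cent of the stretch measures something else, the place on the way.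

How high is this saddle point? The calculation gives a barrier of 31.4 kcal/mol above the complex of the two partners, in electronic energy at ωB97M-V/def2-TZVP//B3LYP-D3(BJ)/def2-SVP in the gas phase. Beside it stands a barrier of 24.2 kcal/mol above the complex of the two partners, in electronic energy at B3LYP-D3(BJ)/def2-SVP in the gas phase. The blind forecast of 21.0 kcal/mol for the barrier in electronic energy above the complex of the two partners at B3LYP-D3(BJ)/def2-SVP in the gas phase lies 3.2 kcal/mol under the calculated value.

Do the bonds change together or one after the other? The blind forecast that the path would run in two stages does not hold: along the path the bonds change in one stage. Turning to the sequence, the forecast that O3-O7 would change before C8-O3 along the path holds: along the path O3-O7 changes before C8-O3. In figures, O3-O7 is half changed at 38% of the stretch of the path in which the bonds change, and C8-O3 is half changed at 68% of that stretch. For the proton, along the path H3-O4 and O3-H3 change together.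

Return to O3, C6, C8 and H3 once more: the point at 98% of the stretch of the path in which the bonds change has an electronic energy at B3LYP-D3(BJ)/def2-SVP in the gas phase of 22.2 kcal/mol below the complex of the two partners, with 1.45 Å for C6-O3 (bond order 0.90), 1.66 Å for C8-O3 (0.77), 1.00 Å for H3-O4 (0.70), 1.64 Å for O3-H3 (0.14), 2.38 Å for O3-O7 (0.01).

The point at 98% of that stretch is not the path's end: its energy stands 23.9 kcal/mol above the minimum at the product end of the path. The step comes out with a -46.1 kcal/mol reaction energy between the minima at the two ends of the path, in electronic energy at B3LYP-D3(BJ)/def2-SVP in the gas phase.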